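In `C=C1[C-:9](O)[C@@H:1](O)[N@@H+:5]1C` the atoms N5, C1 and C9 belong to a four-membered ring, closed by the carbon that bears the outer methylene group. N5 is drawn as an ammonium centre with a hydrogen and a methyl group on it, C9 as a carbanion with a hydroxyl group, and C1 carries the second hydroxyl group. In `C=C(/[C:9](O)=[CH:1]\O)[NH:5]C` the ring is gone. N5-C1 breaks, and C9-C1 rises to a double bond. The formal charges vanish from the drawing in the same step, and the reacting atoms form a ring of four atoms at the saddle point. Which other reactions change the same bonds?

What makes these reactions one class: N5-C1 breaks, and C9-C1 changes its bond order; one reactant molecule; the RGD1 data set, computed anew at B3LYP-D3(BJ)/def2-SVP. Nothing else is shared by rule. The numbers of the class are counted over 33 of the reactions of this class from the RGD1 data set that we have computed anew, drawn by lot, each with a path of our own that joins its two ends.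

With a set of comparison cases at hand, the geometry can be asked about ahead of the energy. How long is the breaking bond at the saddle points of these reactions? Over the transition states counted, the calculations show a median N5-C1 length of 1.83 Å at the transition states of the class. The spread around that value runs between a 10th-percentile N5-C1 length of 1.73 Å and a 90th-percentile N5-C1 length of 1.93 Å.

What does that say for the ring opening at hand, and where does its own saddle point lie? As for the length, the class card's estimate of 1.83 Å for N5-C1 at the transition state, made without this reaction, came out 0.12 Å too short. The optimised saddle point itself has N5-C1 at 1.95 Å at the transition state. On the position along the path, the transition state is central.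

Now the energies, and with them a convention is needed. Throughout, energies are given in electronic energy at ωB97M-V/def2-TZVP//B3LYP-D3(BJ)/def2-SVP in the gas phase, unless something else is named, and a barrier is counted from the minimum at the reactant end of the path.

How high do the barriers of the comparison set lie? Their distribution has a median barrier of the class of 10.2 kcal/mol in electronic energy above the minimum at the reactant end of the path. Toward the upper end stands a 90th-percentile barrier of the class of 16.2 kcal/mol. The median is the anchor. It is a number of the set and not this reaction's barrier.

How good is a median as a forecast for one reaction taken out of the set? Tested on the set itself, this procedure gives a mean absolute error of 2.7 kcal/mol for the card's own estimate of the barrier in electronic energy (the median of the other members), each member left out in turn. Counted over the same reactions, for 61% of the members the left-out estimate lies within two kcal/mol of the calculated barrier.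

What does the card say for this ring opening, which it has not seen? Here the class card's estimate of 10.2 kcal/mol for the barrier in electronic energy above the minimum at the reactant end of the path at ωB97M-V/def2-TZVP//B3LYP-D3(BJ)/def2-SVP in the gas phase, made without this reaction, came out 1.4 kcal/mol too low.

What remains is the case's own result. How much energy does it take to part N5 from C1, and how much comes back once the open chain is reached? For the climb to the saddle point the calculation finds a barrier of 11.6 kcal/mol in electronic energy above the minimum at the reactant end of the path at ωB97M-V/def2-TZVP//B3LYP-D3(BJ)/def2-SVP in the gas phase. From the ring to the open enediol amine, the path ends with a reaction energy of -51.1 kcal/mol in electronic energy between the minima at the two ends of the path at ωB97M-V/def2-TZVP//B3LYP-D3(BJ)/def2-SVP in the gas phase.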